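The groups at the reacting atoms can be read straight from the reaction as drawn, `[CH3:5][OH:6].CC/[CH:9]=[N:3]/C>>[CH2:5]=[O:6].CC[CH2:9][NH:3]C`. The alcohol `[CH3:5][OH:6]` is methanol, the smallest of its kind. Its carbon C5 carries O6, the hydrogen H5 and two further hydrogens that bear no label, and its oxygen O6 carries H6. The only carbon in this molecule is C5 itself, and the only heavy atoms at the reacting centres of this partner are C5 and O6. The imine `CC/[CH:9]=[N:3]/C` has a double bond between C9 and N3. Of these two atoms, N3 bears the methyl group, and C9 bears the ethyl group and one hydrogen. All four species are drawn as neutral molecules. The step drawn here, read from left to right, is an uncatalysed transfer of two hydrogens from an alcohol to an imine.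

The two hydrogens that travel start on different atoms of the alcohol. H5 sits on the carbon C5 and goes to the carbon C9, while H6 sits on the oxygen O6 and goes to the nitrogen N3. Each end of the alcohol hands one hydrogen to one end of the imine: carbon to carbon, and oxygen to nitrogen. Two bonds form, H5-C9 and H6-N3. Two bonds break, H5-C5 and O6-H6. In the alcohol, C5-O6 rises to a double bond. In the imine, C9-N3 drops to a single bond. The ethyl group stays on C9 and the methyl group stays on N3, and the two unnamed hydrogens stay on C5.

The products can be read in the same way. From the alcohol comes formaldehyde, `[CH2:5]=[O:6]`, in which C5 carries its two unnamed hydrogens and the doubly bonded O6. From the imine comes the secondary amine `CC[CH2:9][NH:3]C`. Its carbon C9 is now a methylene group that carries the former H5, its original hydrogen, the ethyl group and N3. Its nitrogen N3 carries the former H6, the methyl group and C9.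

How far a bond has come means the share that it has made of its change in Wiberg bond order between the path's two ends; energies are electronic, at B3LYP-D3(BJ)/def2-SVP, in the gas phase, counted from the complex of the two partners. 32.8 kcal/mol up to the saddle point, +7.2 kcal/mol from end to end of the path. At the saddle point H5-C9 measures 1.53 Å (bond order 0.33), H6-N3 measures 1.13 Å (bond order 0.62), H5-C5 measures 1.28 Å (bond order 0.60) and O6-H6 measures 1.39 Å (bond order 0.27). The 76 steps of its class, computed alike, have a median of 52% for how far the four forming and breaking bonds have come at the saddle point, and eight of ten lie between 49% and 56%; here it is 51% on the mean: this step lies inside that span. These steps split at their median reaction energy, +3.8 kcal/mol: the less uphill half has its saddle points at a median of 50%, the other half at 54%: in this class the bonds have come less far at the saddle points of the less uphill steps; this step is of the more uphill half. Three classes, computed alike and ordered by their median reaction energies, each with that median and, behind it, the median of how far the bonds have come at its saddle points: a diimide reduction of an alkyne, 70 steps: -89.3 kcal/mol, 15%; a ring closure of an alpha-diazoimine to a 1,2,3-triazole, 70 steps: -21.4 kcal/mol, 20%; this step's class, 76 steps: +3.8 kcal/mol, 52%. Within 4 points of the median of this step's class: there lie eight of ten or more of its steps, and so much a next step of the class has to allow for; less far the less uphill that next step is.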